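`CC(=O)/[CH:4]=[N+:7](/C)[O-:5].C[C:8]([N+](=O)[O-])=[CH2:3]`

Start with the groups, as drawn. On C4 sit one hydrogen and an acetyl group, on N7 a methyl group, on C8 a methyl group and a nitro group, and C3 is a bare methylene end: `CC(=O)/[CH:4]=[N+:7](/C)[O-:5].C[C:8]([N+](=O)[O-])=[CH2:3]>>CC(=O)[C@@H:4]1[N:7](C)[O:5][CH2:3][C@@:8]1(C)[N+](=O)[O-]`.

The step drawn here, read from left to right, is a 1,3-dipolar cycloaddition of a nitrone to an alkene.

Which molecule is which? The molecule on the left is the nitrone. Its C4 is double-bonded to N7, and N7 holds O5 by a single bond. As drawn, N7 has a formal positive charge and O5 a formal negative one. The acetyl group is attached directly to C4, so its carbonyl carbon stands right next to a reacting atom. The molecule on the right is the alkene, with C8 double-bonded to C3. Both of its groups stand on C8, and C3 carries two hydrogens and nothing else.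

Now, which atoms join up? Two bonds form. C4-C8 forms, linking the carbon of the nitrone to the substituted end of the alkene. O5-C3 forms, linking the oxygen of the nitrone to the methylene end. C4-N7 drops to a single bond, and C8-C3 drops to a single bond. Does any bond break outright? As drawn, none does.

What do you get on the right-hand side? The product is a five-membered ring, running from C4 to N7, O5, C3 and C8 and back to C4. C4 keeps its hydrogen and its acetyl group, and N7 keeps its methyl group. The formal charges on N7 and O5 are gone, while the nitro group keeps its own. C8 now has no hydrogen: its four neighbours are C4, C3, the methyl carbon and the nitro nitrogen. C3 has become a ring methylene bonded to O5. The product is drawn with a defined configuration at two ring carbons, C4 and C8.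

And the shape of the transition state? At the saddle point the reacting atoms form a ring of five atoms, and the calculation has this path as endo, with the acetyl carbonyl group s-trans to the C4-N7 double bond.

Energies are electronic, at B3LYP-D3(BJ)/def2-SVP in the gas phase, counted from the complex of the two partners; how far a bond has come means the share made of its change in Wiberg bond order between the path's two ends.

The step has a barrier of 15.4 kcal/mol and a reaction energy of -13.2 kcal/mol.

The saddle point in numbers: C4-C8 2.34 Å (bond order 0.29) and O5-C3 1.82 Å (bond order 0.54).

There the two forming bonds have come 43% of their way on the mean; in its class, 415 steps computed alike, the median is 39% and eight of ten lie between 30% and 42%: this step lies at the upper edge of that span, within a point of its end.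

Of these steps the half with a reaction energy of -20.9 kcal/mol or under has its saddle points at a median of 37%, the other half at 41%: in this class the bonds have come less far at the saddle points of the more downhill steps; this step is of the less downhill half.

Its class beside two others computed alike, in the order of their median reaction energies; each gives that median and the median of how far the bonds have come at the saddle points: a 1,3-dipolar cycloaddition of a nitrile sulfide to an alkyne, 205 steps: -75.4 kcal/mol, 18%; this step's class, 415 steps: -20.9 kcal/mol, 39%; an electrocyclic ring opening of a cyclobutenone to a vinylketene, 632 steps: -1.5 kcal/mol, 59%.

Eight of ten or more of the steps of this step's class keep within 9 points of its median; allow for as much on a next step of the class; less far the more downhill that next step is.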